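The isopropyl member: `CC(C)[C@H:6]1[CH:7]=[N:1][CH2:4]1>>CC(C)/[CH:6]=[CH:7]/[N:1]=[CH2:4]`. The cyclopropyl member: `C1CC1[C@H:6]1[CH:7]=[N:1][CH2:4]1>>C1CC1/[CH:6]=[CH:7]/[N:1]=[CH2:4]`. The two reactions shown share their class: either one, taken from left to right as drawn, is a four-electron ring opening of a 1-azetine.

The single change between the two structures is the group on C6: an isopropyl group in the isopropyl member, a cyclopropyl group in the cyclopropyl member. The isopropyl group is attached through its central carbon, which carries two methyl groups. The cyclopropyl group is a three-membered carbon ring, attached through one of its ring carbons. On the left-hand side of each reaction stands a four-membered ring with one carbon-nitrogen double bond. Its atoms run C6, C7, N1, C4 and back to C6, and the double bond is C7-N1. The right-hand side is an open chain running from the group through C6, C7 and N1 to C4, a methylene end. C6-C4 breaks, and the ring is gone. C6-C7 rises to a double bond, N1-C4 rises to a double bond, and C7-N1 drops to a single bond. On both sides of each reaction the group is bonded directly to C6, one of the atoms whose bonds change.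

A reaction energy is, for both members, the difference between the reactant and the product, each at its lowest located minimum, left-hand side subtracted from right-hand side; the four reaction energies are electronic energies, computed at B3LYP-D3(BJ)/def2-SVP; the same structures, those optimised in the gas phase, are used in both media; which member has the lower, that is the more negative, reaction energy is said only for differences above 1.0 kcal/mol. The reaction energies in the gas phase are -9.3 kcal/mol (the isopropyl member) and -11.6 kcal/mol (the cyclopropyl member); the difference comes to 2.3 kcal/mol, and the lower value belongs to the cyclopropyl member. The isopropyl member has a reaction energy of -8.3 kcal/mol in a conductor-like polarizable continuum model of acetonitrile, the cyclopropyl member one of -11.0 kcal/mol, so that the cyclopropyl member lies 2.7 kcal/mol lower. Run the cyclopropyl member's reaction forwards and the isopropyl member's backwards, on paper: the energy of that exchange is the cyclopropyl member's reaction energy less the isopropyl member's. The step from the gas phase to the conductor-like model of acetonitrile changes the reaction energy of the isopropyl member by +1.0 kcal/mol and that of the cyclopropyl member by +0.6 kcal/mol; that takes the difference from -2.3 kcal/mol to -2.7 kcal/mol: a change of 0.4 kcal/mol. For 313 pairs from 264 reactions of the class, a reaction energy shifts by 0.9 kcal/mol in the median, a difference by 0.4 kcal/mol (sizes only); eight in ten differences change by 0.8 kcal/mol at most; ranking is possible in the gas phase for 232 pairs: in the conductor-like model of acetonitrile the ranking comes out the same in 218, opposite in none, too close to call in 14; that count includes this pair. Looking ahead to the next pair of this class, the difference in the conductor-like model of acetonitrile can be put equal to the one in the gas phase, a rule that is off by 0.8 kcal/mol or less eight times out of ten; in 218 of the 232 ranked pairs the lower member stays the same; the 0.4 kcal/mol of a difference compares with 0.9 kcal/mol for a reaction energy on its own: at least double; what is measured is the change of medium, not the error of the continuum model. This pair's own difference changes by 0.4 kcal/mol between the two settings, within the rule's 0.8 kcal/mol; the ranking is the same both times: the cyclopropyl member lies lower in the gas phase and in the conductor-like model of acetonitrile.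

How often such an estimate holds was counted on some computed cases of the class; for further cases it may hold less often.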